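What do the two channels share? Both begin with the same five-membered ring, `C[C:9]1=[C:1](C)N[C@H:5](C)[C:7]1=O`. Its ring atoms are the nitrogen, C5, C7, C9 and C1. C7 carries the carbonyl oxygen, C5 carries a methyl group and a hydrogen, and C1 and C9 are joined by a double bond, each with a methyl group.

Channel 2 is written `C[C:9]1=[C:1](C)N[C@H:5](C)[C:7]1=O>>C[C:9](=[C:7]=O)[C@@:1]1(C)N[C@@H:5]1C`, and channel 1 is written `C[C:9]1=[C:1](C)[NH:4][C@H:5](C)[C:7]1=[O:2]>>C[C:9](=[C:7]=[O:2])[C@:1]1(C)[NH:4][C@@H:5]1C`. In both, C5-C7 breaks and C5-C1 forms. C5 and C1 are both bonded to the nitrogen, so the new bond closes a three-membered ring. C7 stays bonded to C9 and to its oxygen, outside that ring. C1-C9 drops to a single bond, and C7-C9 rises to a double bond. In each channel the reacting atoms C1, C5, C7 and C9 make a ring of four at the saddle point.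

Where is the fork, then? C1 becomes a stereocentre in the product. Channel 2 gives `C[C:9](=[C:7]=O)[C@@:1]1(C)N[C@@H:5]1C` and channel 1 gives `C[C:9](=[C:7]=[O:2])[C@:1]1(C)[NH:4][C@@H:5]1C`; the two differ in the configuration drawn at C1 alone. Three things must be known. How far have the bonds changed at each saddle point? How high is each barrier? How much energy separates the two products?

A word on the measure comes before any share of change: bond orders are Wiberg bond orders in the IAO basis, at B3LYP-D3(BJ)/def2-SVP on the data set's geometries. On the position of the two saddle points, the calculation gives that the transition state is late in both channels. Is there anything in which they coincide? By the calculation, the two channels are about the same in the mean share of their change in bond order that the two forming and breaking bonds have made and the share of its change in bond order that C5-C1 has made, all at the transition state.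

The bond that remains to ask about is C5-C7. For it the calculation finds that the share of its change in bond order that C5-C7 has made at the transition state of channel 2, 71%, is smaller than that at the transition state of channel 1, 79%. Within channel 1 the two drawn changes can be set side by side: at the transition state of channel 1, C5-C7 is further along than C5-C1. How evenly are the changes spread over all the bonds? According to the calculation, the synchronicity at the transition state of channel 1, 0.80, is smaller than that at the transition state of channel 2, 0.86.

Now the energies, and a convention is needed: energies are given in electronic energy at B3LYP-D3/TZVP in the gas phase, unless something else is named, and a barrier is counted from the reactant as the data set optimised it on its own. The energies are the RGD1 data set's own, at B3LYP-D3/TZVP; the set assigned each saddle point to its reaction with a trained classifier and reports no path followed from any of them at a DFT level; bond orders and charges are ours, at B3LYP-D3(BJ)/def2-SVP on the data set's geometries.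

What do the two products cost? The calculation gives that the reaction energy in electronic energy at B3LYP-D3/TZVP in the gas phase (between the molecules of the two sides, each as the data set optimised it on its own) on channel 2, 45.5 kcal/mol, is higher than that on channel 1, 43.8 kcal/mol.

How high are the two barriers? The calculation gives that from channel 1 to channel 2 the barrier in electronic energy at B3LYP-D3/TZVP in the gas phase (above the reactant as the data set optimised it on its own) goes up by 2.5 kcal/mol, from 85.5 kcal/mol to 88.0 kcal/mol. On these barriers, channel 1 is favoured over channel 2, of the channels that the data set holds from this reactant.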